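Which groups sit on the atoms that react, and what does the drawing settle before any energy is known? The reaction as drawn is `CC[C:8]#[N+:7][CH2-:6].C/[CH:1]=[CH:2]/C(F)(F)F>>CC[C:8]1=[N:7][CH2:6][C@@H:2](C(F)(F)F)[C@@H:1]1C`. C8 carries an ethyl group and is triply bonded to N7, which bears the formal positive charge, and C6 is a methylene end with the formal negative charge. On the alkene, C1 carries a methyl group and C2 a trifluoromethyl group, and these two groups stand trans across the double bond. C8-C1 forms, C6-C2 forms, N7-C8 drops to a double bond, and C1-C2 drops to a single bond. The product is a five-membered ring that holds one nitrogen.

The step drawn here, read from left to right, is a 1,3-dipolar cycloaddition of a nitrile ylide to an alkene.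

How high should the climb be, judged from the structures alone? The forecaster reasoned that the filled orbital of the dipole would meet the empty orbital of the alkene. It expected the trifluoromethyl group on C2 to lower that empty orbital and with it the barrier. The methyl group on C1 was expected to work the other way. The forecaster thought that bonding C6 to C2 would be the less favourable sense of addition and would cost extra energy. The forecaster reasoned that losing the charge-separated dipole and gaining two carbon-carbon bonds would make the step run downhill.

What must be fixed before a number can answer this? What follows is electronic energy at ωB97M-V/def2-TZVP on geometries from B3LYP-D3(BJ)/def2-SVP in the gas phase, with each barrier counted from the separated molecules, wherever nothing else is named. For this saddle point the calculation gives a 2.5 kcal/mol barrier at ωB97M-V/def2-TZVP//B3LYP-D3(BJ)/def2-SVP in the gas phase, in electronic energy, above the separated molecules. The blind forecast of 9.0 kcal/mol for the barrier in electronic energy above the separated molecules at ωB97M-V/def2-TZVP//B3LYP-D3(BJ)/def2-SVP in the gas phase lies 6.5 kcal/mol over the calculated value.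

Is that bare figure the only barrier worth asking about? The next kind of energy brings a 3.5 kcal/mol barrier at ωB97M-V/def2-TZVP//B3LYP-D3(BJ)/def2-SVP in the gas phase, in electronic energy with zero-point energy, above the separated molecules. What of enthalpy? Here the step shows a 3.2 kcal/mol barrier at ωB97M-V/def2-TZVP//B3LYP-D3(BJ)/def2-SVP in the gas phase, in enthalpy, above the separated molecules.

Neither of these yet weighs enthalpy against entropy. The free energy of activation is the enthalpy of activation minus the temperature times the entropy of activation, taken between the saddle point and the separated molecules in a stated standard state. The harmonic treatment yields a 15.8 kcal/mol barrier at ωB97M-V/def2-TZVP//B3LYP-D3(BJ)/def2-SVP in the gas phase, in free energy (harmonic, 1 atm), above the separated molecules. At B3LYP-D3(BJ)/def2-SVP in the gas phase, free energy (harmonic, 1 atm) in place of electronic energy raises the barrier, counted from the separated molecules, by 13.3 kcal/mol.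

Does the handling of the low modes matter? Treating them differently gives a 16.8 kcal/mol barrier at ωB97M-V/def2-TZVP//B3LYP-D3(BJ)/def2-SVP in the gas phase, in free energy (low modes after Grimme, 1 atm), above the separated molecules. And the standard state? Changing it leaves a 14.9 kcal/mol barrier at ωB97M-V/def2-TZVP//B3LYP-D3(BJ)/def2-SVP in the gas phase, in free energy (low modes after Grimme, 1 M), above the separated molecules.

What lies at the far end of the step? The step has a -80.1 kcal/mol reaction energy at ωB97M-V/def2-TZVP//B3LYP-D3(BJ)/def2-SVP in the gas phase, in electronic energy, between the separate, relaxed molecules of the two sides. The blind forecast of -54.0 kcal/mol for the reaction energy in electronic energy between the separate, relaxed molecules of the two sides at ωB97M-V/def2-TZVP//B3LYP-D3(BJ)/def2-SVP in the gas phase lies 26.1 kcal/mol over the calculated value. The path has a -74.7 kcal/mol reaction energy at ωB97M-V/def2-TZVP//B3LYP-D3(BJ)/def2-SVP in the gas phase, in electronic energy, between the minima at the two ends of the path. The same path shows a -66.7 kcal/mol reaction energy at B3LYP-D3(BJ)/def2-SVP in the gas phase, in electronic energy, between the minima at the two ends of the path.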